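How much of the bond change in this step has taken place by the time the saddle point is reached? The step is drawn as `CC(C)OC[CH:2]=[O+:3][BH-:5](C)C>>CC(C)OC[CH2:2][O:3][B:5](C)C`. The step drawn here, read from left to right, is a hydride shift from boron to carbon in the Lewis adduct of a borane and a carbonyl compound.

On the left, C2 is double-bonded to O3, which carries a formal positive charge, and O3 is joined to B5, which carries a formal negative charge. B5 also bears H5 and two methyl groups; C2 bears one hydrogen and a methylene group that leads to the isopropoxy group. On the right both formal charges are gone. H5-C2 forms, B5-H5 breaks, and C2-O3 drops to a single bond. B5 and C2 are both neighbours of O3, so H5 moves between two atoms that share that one oxygen. How long are the two reacting bonds at the saddle point, how far has each come, and what charge does the hydrogen carry along the way?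

The optimised structure, with a single imaginary frequency of 273i cm-1, has H5-C2 at 1.94 Å and B5-H5 at 1.25 Å at the transition state. For comparison, the ends of the path hold a B5-H5 distance of 1.23 Å at the reactant end of the path and an H5-C2 distance of 1.10 Å at the product end of the path. Bond orders are Wiberg bond orders in the IAO basis and charges are IAO charges, at B3LYP-D3(BJ)/def2-SVP. H5-C2 has made 10% of its change in bond order at the transition state, and B5-H5 has made 15% of its change in bond order. On average the two forming and breaking bonds stand at 13% of their change in bond order, and the saddle point is early. Around O3, the structure has a C2-O3 bond order of 1.54 at the transition state and a B5-O3 bond order of 0.39.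

Which bond carries the motion across the saddle point? Of the stretching of the two forming and breaking bonds in the imaginary mode, H5-C2 makes up 97%. And what charge does H5 carry? The path starts with a charge of -0.07 e on H5 at the reactant end of the path, and the saddle point has a charge of -0.02 e on H5 at the transition state. Along the path the bonds change in one stage.

How high is the saddle point, and where does the step end? Energies are given in enthalpy at ωB97M-V/def2-TZVP//B3LYP-D3(BJ)/def2-SVP in the gas phase, unless something else is named, and a barrier is counted from the reactant at its lowest located minimum. The calculation gives a 9.3 kcal/mol barrier in enthalpy above the reactant at its lowest located minimum at ωB97M-V/def2-TZVP//B3LYP-D3(BJ)/def2-SVP in the gas phase. The step closes with a -46.5 kcal/mol reaction energy in enthalpy between the separate, relaxed molecules of the two sides at ωB97M-V/def2-TZVP//B3LYP-D3(BJ)/def2-SVP in the gas phase.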